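The bonds to be made in `O=[C:9]=[C:5](F)F.Cl[C:8]#[CH:2]>>O=[C:9]1[C:5](F)(F)[CH:2]=[C:8]1Cl` are C5-C2 and C9-C8; in the drawn structures no pair of joined atoms comes apart, and between atoms already joined it is the multiplicity of the bond that changes. One reactant is the ketene `O=[C:9]=[C:5](F)F`. Its central carbon, C9, carries the oxygen by a double bond and is joined by a second double bond to C5, and C5 bears two fluorine atoms. The other reactant is the alkyne `[CH:2]#[C:8]Cl`, whose two carbons are joined by a triple bond: C8 bears the chlorine and C2 bears the one hydrogen. The product is `O=C1C(Cl)=CC1(F)F`. As drawn, from left to right, this step is a [2+2] cycloaddition of a ketene with an alkyne to a cyclobutenone.

Reading the labels across the arrow gives the new connections. C5, the carbon with the two fluorines, forms its new bond to C2, the carbon with the hydrogen. C9, the carbonyl carbon of the ketene, forms its new bond to C8, the carbon with the chlorine. Each new bond runs from the ketene to the alkyne. The product holds a ring of four carbon atoms, running C9, C5, C2, C8 and back to C9. C5-C9 drops to a single bond in this ring. C8-C2, drawn triple in the alkyne, is drawn double in the ring, and it is the one carbon-carbon double bond of the product. The carbon-oxygen double bond at C9 is drawn alike on both sides, so C9 is a ring ketone carbon, bonded to oxygen, C5 and C8.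

Around the ring, the groups stay on the atoms that brought them. C5 keeps both fluorines and has four single bonds, to the two fluorines, C9 and C2; it is the one ring atom with no double bond. C2 keeps its hydrogen and stands between C5 and C8. C8 keeps its chlorine and stands between C2 and C9. The chlorine-bearing carbon therefore lies next to the carbonyl group, and the hydrogen-bearing carbon lies next to the carbon with the two fluorines. Neither reactant carries a formal charge, and the product carries none. All the atoms of both reactants stand in the one product.

Energies are electronic, at B3LYP-D3(BJ)/def2-SVP in the gas phase, counted from the complex of the two partners; how far a bond has come means the share made of its change in Wiberg bond order between the path's two ends. The barrier comes to 11.8 kcal/mol, the reaction energy to -73.7 kcal/mol. At the saddle point C5-C2 measures 2.76 Å (bond order 0.10) and C9-C8 measures 1.97 Å (bond order 0.33). 22%: so far, on the mean, the two forming bonds have come at the saddle point; over 54 steps of the class, computed alike, the median is 36%, and the middle eight tenths run from 22% to 46%: this step lies at the lower edge of that span, within a point of its end. These steps split at their median reaction energy, -40.7 kcal/mol: the more downhill half has its saddle points at a median of 29%, the other half at 44%: in this class the bonds have come less far at the saddle points of the more downhill steps; this step is of the more downhill half. Beside two other classes computed alike, from the most downhill on, each with its median reaction energy and the median of how far the bonds have come at its saddle points: this step's own class, 54 steps: -40.7 kcal/mol, 36%; 176 steps of the kind a six-electron ring closure of a dienylketene to a cyclohexa-2,4-dienone: -29.4 kcal/mol, 26%; 113 steps of the kind a loss of dihydrogen from a cyclohexa-1,4-diene to an arene: -2.4 kcal/mol, 48%. Over the steps of this step's class the bond in C5-C2's place is the further along at the saddle point in 0 of every 100, the one in C9-C8's place in 98; in 2 the two are level or no call can be made; in this step C9-C8 is the further along. A next step of this step's class has 14 points to allow for around the class's median: eight of ten or more of its steps keep within that; less far the more downhill that next step is.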